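The question: from the two drawn partners, trace this step to the ring, say where its transition state lies and how high it stands, and say how the two new bonds share the path.

The bonds to form in `CC[C:2]#[N+:9][CH2-:1].CO[C:5](C)=[CH2:7]>>CC[C:2]1=[N:9][CH2:1][CH2:7][C@:5]1(C)OC` are C2-C5 and C1-C7, and no bond has to break outright. C5-C7 drops to a single bond. The triple bond on N9 is drawn as a double bond on the product side. In `CC[C:2]#[N+:9][CH2-:1]`, C1 is a methylene end carrying the formal negative charge, N9 carries the formal positive charge, and C2 bears the ethyl group. In `CO[C:5](C)=[CH2:7]`, C7 is the methylene end of the double bond, and C5 bears a methyl group and a methoxy group. Joining C1 to C7 and C2 to C5 closes a ring that runs C1, N9, C2, C5, C7. The product `CC[C:2]1=[N:9][CH2:1][CH2:7][C@:5]1(C)OC` contains a five-membered ring. The ethyl group stays on C2, and the methyl and methoxy groups stay on C5.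

As drawn, from left to right, this step is a 1,3-dipolar cycloaddition of a nitrile ylide to an alkene.

For the energies to come, unless something else is named, barriers are counted from the complex of the two partners and given in electronic energy, in the gas phase, at B3LYP-D3(BJ)/def2-SVP. Bond orders are Wiberg bond orders in the IAO basis and charges are IAO charges.

The pairs to watch along the path are C2 with C5 and C1 with C7. Once 1% of the stretch of the path in which the bonds change lies behind, the electronic energy at B3LYP-D3(BJ)/def2-SVP in the gas phase has come to 10.1 kcal/mol above the complex of the two partners; C2-C5 measures 2.64 Å (bond order 0.05), C1-C7 measures 2.94 Å (0.05).

Where on the path does the transition state lie? The transition state lies at 34% of the stretch of the path in which the bonds change. How high does it stand? The calculation finds a barrier of 15.7 kcal/mol above the complex of the two partners, in electronic energy at B3LYP-D3(BJ)/def2-SVP in the gas phase. Beside it stands a barrier of 16.6 kcal/mol above the complex of the two partners, in electronic energy at ωB97M-V/def2-TZVP//B3LYP-D3(BJ)/def2-SVP in the gas phase.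

How far have the forming bonds come on average at that point? Early or late is judged here by the bond orders: on average the two forming bonds have come 26% of their way at the transition state (early under 40%, late over 60%), which makes it early; the place on the way, in per cent of the stretch, is a second measure. Which of the two new bonds has come further there? At the transition state, C1-C7 and C2-C5 are about equally far along.

The path runs in one stage. Do the two bonds change together or one after the other along the path? Along the path C1-C7 and C2-C5 change together. At which point of the stretch does each of them reach the midpoint of its change? C1-C7 is half changed at 49% of the stretch of the path in which the bonds change, and C2-C5 is half changed at 52% of that stretch.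

Back to the lengths of C2-C5 and C1-C7. Once 97% of the stretch of the path in which the bonds change lies behind, the electronic energy at B3LYP-D3(BJ)/def2-SVP in the gas phase has come to 43.0 kcal/mol below the complex of the two partners; C2-C5 measures 1.75 Å (bond order 0.86), C1-C7 measures 1.64 Å (0.97).

At 97% of that stretch the path is not yet at its end: the energy there lies 15.4 kcal/mol above the minimum at the product end of the path. The step has a -58.4 kcal/mol reaction energy between the minima at the two ends of the path, in electronic energy at B3LYP-D3(BJ)/def2-SVP in the gas phase. With the geometries unchanged, a better level, ωB97M-V/def2-TZVP, gives this step a reaction energy of -67.4 kcal/mol.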